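Let us take this case slowly, and begin with what stands on the reacting atoms. Here is the whole change with its labels: `C=C/[CH:9]=[N+:2](/C)[O-:7].C[C:6]([N+](=O)[O-])=[CH2:5]>>C=C[C@H:9]1[N:2](C)[O:7][C@:6](C)([N+](=O)[O-])[CH2:5]1`. One partner is `C=C/[CH:9]=[N+:2](/C)[O-:7]`. In it C9 is doubly bonded to N2, N2 carries a methyl group and a formal positive charge, and O7 sits on N2 with a formal negative charge. What hangs on C9? A vinyl group and one hydrogen. The other partner is `C[C:6]([N+](=O)[O-])=[CH2:5]`. Its C6 bears a methyl group and a nitro group, while C5 is a plain methylene end.

Now look at the product, `C=C[C@H:9]1[N:2](C)[O:7][C@:6](C)([N+](=O)[O-])[CH2:5]1`. It holds a ring of five atoms, made of C9, N2, O7, C6 and C5. Two bonds form: C9-C5 is a new bond, and O7-C6 is a new bond as well. C9-N2 drops to a single bond, and C5-C6 drops to a single bond. The vinyl group, both methyl groups and the nitro group come through as drawn. At the transition state the reacting atoms form a ring of five atoms, and its shape is endo.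

What is open, then? How high is the barrier? Where along the path does the transition state lie? Do the two new bonds close together or one after the other? You will follow the path from the reactant end and let each question find its answer on the way.

Two conventions, so that you know what you are reading. To begin with, by bond order is meant the Wiberg bond order in the IAO basis. Also, energies are given in electronic energy at B3LYP-D3(BJ)/def2-SVP in the gas phase, unless something else is named, and a barrier is counted from the complex of the two partners.

Start at the reactant end and look at the two gaps that have to close, the one between the two carbon atoms and the one between oxygen and carbon. In the calculation, at 1% of the stretch of the path in which the bonds change the electronic energy at B3LYP-D3(BJ)/def2-SVP in the gas phase is 5.1 kcal/mol above the complex of the two partners, with C9-C5 at 2.68 Å (bond order 0.07), O7-C6 at 2.51 Å (0.06).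

Where is the top? According to the computed path, the transition state comes at 47% of the stretch of the path in which the bonds change. How high is it? The saddle point stands for a barrier in electronic energy above the complex of the two partners at B3LYP-D3(BJ)/def2-SVP in the gas phase that comes to 15.8 kcal/mol. On the same geometries, a second set of energies yields a barrier in electronic energy above the complex of the two partners at ωB97M-V/def2-TZVP//B3LYP-D3(BJ)/def2-SVP in the gas phase that comes to 18.3 kcal/mol.

Which of the two new bonds has come further there? The bond orders settle it: at the transition state, O7-C6 is less advanced than C9-C5. And over the whole stretch? As for the sequence, along the path O7-C6 lags behind C9-C5. Does the path pause anywhere between the two closures? Followed from end to end, the path has a single stage.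

What remains is the product end. Keep your eye on the same two contacts, now as members of the ring, and on the energy beside them. There the optimised path ends as follows: at 100% of the stretch of the path in which the bonds change the electronic energy at B3LYP-D3(BJ)/def2-SVP in the gas phase is 9.1 kcal/mol below the complex of the two partners, with C9-C5 at 1.57 Å (bond order 0.94), O7-C6 at 1.50 Å (0.89).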